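The bonds to be made and broken are read from the reaction as drawn, `COC(OC)[C:6]#[N+:9][CH-:8]/[CH:2]=[CH:3]/C>>COC(OC)[C:6]1=[N:9][CH:8]=[CH:2][C@H:3]1C`: C6-C3 is the one new bond, and no bond breaks. The drawing shows further changes around it. C8-C2 rises to a double bond. C2-C3 drops to a single bond. The triple bond at N9 is drawn as a double bond in the product, and the formal charges on N9 and C8 are gone. C6 carries the dimethoxymethyl group and C3 the methyl group. The new ring has five atoms: C6, N9, C8, C2 and C3. As drawn, from left to right, this step is a 1,5-electrocyclisation of a C-vinyl nitrile ylide.

The saddle point and the minima on both sides were optimised at B3LYP-D3(BJ)/def2-SVP; every other level here is a single point on those geometries. Three questions stand open. How high is the barrier to closing C6-C3? How far does that number differ from level to level on these structures? What reaction energy does each level give? The setting, unless another is named: electronic energy, B3LYP-D3(BJ)/def2-SVP, the gas phase, with a barrier measured from the reactant at its lowest located minimum.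

The optimised saddle point carries a barrier that comes to 12.9 kcal/mol above the reactant at its lowest located minimum, in electronic energy at B3LYP-D3(BJ)/def2-SVP in the gas phase. A single point with a second basis set returns a barrier that comes to 13.2 kcal/mol above the reactant at its lowest located minimum, in electronic energy at B3LYP-D3(BJ)/def2-TZVP//B3LYP-D3(BJ)/def2-SVP in the gas phase. Another functional on the original basis set yields a barrier that comes to 12.3 kcal/mol above the reactant at its lowest located minimum, in electronic energy at PBE0-D3(BJ)/def2-SVP//B3LYP-D3(BJ)/def2-SVP in the gas phase. A level that differs in both functional and basis set provides a barrier that comes to 12.7 kcal/mol above the reactant at its lowest located minimum, in electronic energy at M06-2X/6-31G(d)//B3LYP-D3(BJ)/def2-SVP in the gas phase. The last single point, again different in both, gives a barrier that comes to 10.4 kcal/mol above the reactant at its lowest located minimum, in electronic energy at ωB97M-V/def2-TZVP//B3LYP-D3(BJ)/def2-SVP in the gas phase.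

Now the reaction energies, from the open chain to the five-membered ring. The optimised minima themselves have a -40.6 kcal/mol reaction energy between the reactant and the product, each at its lowest located minimum, in electronic energy at B3LYP-D3(BJ)/def2-SVP in the gas phase. With the second basis set comes a -38.1 kcal/mol reaction energy between the reactant and the product, each at its lowest located minimum, in electronic energy at B3LYP-D3(BJ)/def2-TZVP//B3LYP-D3(BJ)/def2-SVP in the gas phase. The other functional on the original basis set gives a -46.5 kcal/mol reaction energy between the reactant and the product, each at its lowest located minimum, in electronic energy at PBE0-D3(BJ)/def2-SVP//B3LYP-D3(BJ)/def2-SVP in the gas phase. The next single point yields a -48.2 kcal/mol reaction energy between the reactant and the product, each at its lowest located minimum, in electronic energy at M06-2X/6-31G(d)//B3LYP-D3(BJ)/def2-SVP in the gas phase, and the last one returns a -49.2 kcal/mol reaction energy between the reactant and the product, each at its lowest located minimum, in electronic energy at ωB97M-V/def2-TZVP//B3LYP-D3(BJ)/def2-SVP in the gas phase.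

What remains is the distance of each barrier from the one at the level of the geometry, taken in the same sequence. For the second basis set, going from B3LYP-D3(BJ)/def2-SVP to B3LYP-D3(BJ)/def2-TZVP//B3LYP-D3(BJ)/def2-SVP, in electronic energy in the gas phase, moves the barrier, counted from the reactant at its lowest located minimum, by 0.3 kcal/mol: the two values count as about the same. For the other functional on the original basis set, going from B3LYP-D3(BJ)/def2-SVP to PBE0-D3(BJ)/def2-SVP//B3LYP-D3(BJ)/def2-SVP, in electronic energy in the gas phase, moves the barrier, counted from the reactant at its lowest located minimum, by 0.6 kcal/mol: the two values count as about the same. For the next single point, going from B3LYP-D3(BJ)/def2-SVP to M06-2X/6-31G(d)//B3LYP-D3(BJ)/def2-SVP, in electronic energy in the gas phase, moves the barrier, counted from the reactant at its lowest located minimum, by 0.2 kcal/mol: the two values count as about the same. Finally, going from B3LYP-D3(BJ)/def2-SVP to ωB97M-V/def2-TZVP//B3LYP-D3(BJ)/def2-SVP, in electronic energy in the gas phase, lowers the barrier, counted from the reactant at its lowest located minimum, by 2.5 kcal/mol.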